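The bonds to make and break, in `CN(C)[C@H]1[C@H](C=O)[C@@H:4]2[N:9]=[N:7][C@@:6]1(C)[N:8]=[N:2]2>>CN(C)[C@H]1[C@H](C=O)[CH:4]=[N:9][N:7]=[C:6]1C.[N:2]#[N:8]`: C6-N8 and N2-C4 break, and no bond forms between atoms that were not joined already. The starting material is a single molecule in which C4 and C6 are tied to each other by three links. One link is N9 and N7, doubly bonded to each other. A second is N2 and N8, doubly bonded to each other as well. The third is a chain of two carbons. C4 bears one hydrogen and C6 a methyl group. In the chain, the carbon on C4 carries a formyl group and the carbon on C6 a dimethylamino group, and each of these two carbons has one hydrogen. When the two breaking bonds go, N2 and N8 leave as dinitrogen, and N8-N2 rises to a triple bond. The other product is a ring of six atoms, C4, N9, N7, C6 and the two chain carbons, in which C4-N9 and C6-N7 each rise to a double bond and N9-N7 drops to a single bond.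

The numbers of 30 reactions of our own computing, each, as drawn, a retro-Diels-Alder loss of dinitrogen from the bridged adduct of an azine and an alkene or allene, stand together on a card (a summary in numbers, counted over reactions of one class) of this reaction's class; without exception they start from the adduct of 3-methyl-1,2,4,5-tetrazine and an (E)-1,2-disubstituted alkene. Electronic energies throughout, at ωB97M-V/def2-TZVP//B3LYP-D3(BJ)/def2-SVP in the gas phase; barriers are measured from the minimum at the reactant end of the path. The card's median barrier is 12.0 kcal/mol, and eight of ten of its barriers lie between 11.4 kcal/mol and 13.0 kcal/mol. The card checks itself: one member is left out and estimated by the median of the rest, and so each in turn; the mean miss is 0.6 kcal/mol, and for 100% of the members the estimate comes within two kcal/mol. Made without this reaction, the estimate is 12.0 kcal/mol. This reaction's barrier from the calculation itself is 13.6 kcal/mol. Among the card's barriers this one lies over the upper end of the span that holds eight of ten. The estimate came out 1.6 kcal/mol too low, a miss larger than the card's mean error of 0.6 kcal/mol. For the two breaking bonds the card keeps two counts: one of the shorter and one of the longer in each reaction; at the saddle point, the shorter breaking bond (N2-C4 here): between 1.77 Å and 1.81 Å in eight of ten of the card's reactions, 1.79 Å by the card's estimate, 1.81 Å in the calculation; the longer breaking bond (C6-N8 here): between 1.81 Å and 1.85 Å in eight of ten of the card's reactions, 1.83 Å by the card's estimate, 1.84 Å in the calculation.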